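`O=c1o[c:1](C(F)(F)F)[cH:4][cH:6][cH:7]1.OC[C:5]#[CH:2]>>O=C1O[C@:1]2(C(F)(F)F)[CH:4]=[CH:6][C@H:7]1[C:5](CO)=[CH:2]2`

`O=c1o[c:1](C(F)(F)F)[cH:4][cH:6][cH:7]1.FC(F)(F)[C:5]#[CH:2]>>O=C1O[C@:1]2(C(F)(F)F)[CH:4]=[CH:6][C@H:7]1[C:5](C(F)(F)F)=[CH:2]2`

The pair shown is made of two reactions of a single class: from left to right as drawn, a Diels-Alder reaction of a 2-pyrone with an alkyne each time.

One group separates the two reactions: the alkyne carbon C5 carries a hydroxymethyl group in the hydroxymethyl member and a trifluoromethyl group in the trifluoromethyl member. On the left-hand side of each reaction stand two molecules. One is the same six-membered pyrone in both, its ring made of the ring oxygen, the carbonyl carbon, C7, C6, C4 and C1, with a trifluoromethyl group of its own on C1, beside the ring oxygen. The other is a terminal alkyne whose triple bond joins C5 to C2, and C2 bears a hydrogen atom. On the right-hand side of each reaction stands one molecule. In both members it has two new bonds, C7-C5 and C1-C2, and no bond is gone outright. C5-C2, a triple bond on the left-hand side, is a double bond on the right-hand side. C4-C1 and C7-C6 each drop to a single bond, and C6-C4 rises to a double bond. C1 and C7 are now linked by three bridges of two atoms each: the ring oxygen with the carbonyl carbon, C4 with C6, and C5 with C2. The changed group stands on C5 on both sides, directly on an atom whose bonds change: on the left-hand side on one end of the triple bond, on the right-hand side on the atom that holds the new bond C7-C5 and the double bond to C2.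

Structures are not part of the comparison: reactants and products are those of B3LYP-D3(BJ)/def2-SVP, and so are the harmonic frequencies; the level B3LYP-D3(BJ)/def2-SVP and the gas phase are common to the four reaction energies; lower means more negative or less positive, and a lower member is named only where the two differ by more than 1.0 kcal/mol; either member's reaction energy is a difference between the separate, relaxed molecules of the two sides: right-hand side less left-hand side; each free energy is that of ideal gases at 1 atm and 298.15 K; both reactions join two molecules into one; the entropy lost with the free motion of two molecules enters only the free energy, with a plus sign.

In electronic energy the hydroxymethyl member shows a reaction energy of -41.9 kcal/mol, the trifluoromethyl member one of -45.1 kcal/mol; the trifluoromethyl member's reaction energy is the lower of the two, by 3.2 kcal/mol.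

In free energy the reaction energy of the hydroxymethyl member is -23.7 kcal/mol and that of the trifluoromethyl member -27.8 kcal/mol; the difference comes to 4.1 kcal/mol, and the lower value belongs to the trifluoromethyl member.

The difference, the trifluoromethyl member's reaction energy less the hydroxymethyl member's, is itself a reaction energy: that of a formal exchange, the trifluoromethyl member's reaction run forwards and the hydroxymethyl member's run backwards.

The hydroxymethyl member's reaction energy shifts by +18.2 kcal/mol between electronic energy and free energy; the trifluoromethyl member's shifts by +17.3 kcal/mol; with its sign, the difference is -3.2 kcal/mol before and -4.1 kcal/mol after the change, 0.9 kcal/mol apart.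

For this class the count runs over 533 pairs, which draw on 315 reactions: a pair's difference changes by a median of 0.6 kcal/mol, against 17.9 kcal/mol for a reaction energy alone, both as sizes; in eight pairs out of ten the change is 1.9 kcal/mol or less; for the 414 pairs that can be ranked in electronic energy, the ranking in free energy is the same in 359, reversed in 2 and too close to call in 53; this pair is part of that count.

If a further pair from the class is to be judged, the difference in electronic energy serves as the estimate in free energy, to within 1.9 kcal/mol eight times out of ten; the ranking is kept in 359 of 414 ranked pairs; the 0.6 kcal/mol of a difference compares with 17.9 kcal/mol for a reaction energy on its own: at least double; whether the harmonic treatment is right in itself, these counts do not say.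

The rule, applied to this pair, misses by 0.9 kcal/mol, within the 1.9 kcal/mol allowed; in electronic energy as in free energy, the lower reaction energy belongs to the trifluoromethyl member.

How often such an estimate holds was counted on some computed cases of the class; for further cases it may hold less often.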